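Look at where the varied group sits. In the fluoro diene `[CH2:8]=[CH:1][C:5](=[CH2:2])F` the fluorine is on C5, an inner carbon of the diene, double-bonded to the methylene end C2 and single-bonded to C1, and C1 carries the other methylene end, C8. The partner in all four reactions is the aldehyde `N#Cc1cccc([CH:6]=[O:4])c1`, with a cyano group on the ring, meta to the carbonyl carbon C6, and the carbonyl oxygen O4. Drawn out for the fluoro member, the reaction is `F[C:5]([CH:1]=[CH2:8])=[CH2:2].N#Cc1cccc([CH:6]=[O:4])c1>>N#Cc1cccc([C@H:6]2[CH2:8][CH:1]=[C:5](F)[CH2:2][O:4]2)c1`.

Two bonds form, C8-C6 and C2-O4, and a ring of six atoms closes through C6, C8, C1, C5, C2 and O4. In the drawing, C1-C5 rises to a double bond. Each of C8-C1, C5-C2 and C6-O4 drops to a single bond. The varied group stays on C5 the whole way. It ends up on a ring carbon of the new double bond, right next to C2, the carbon that picks up the oxygen. C1 stands between C5 and C8, the carbon that bonds to the aldehyde carbon.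

The other three dienes are `[CH2:8]=[CH:1][C:5](=[CH2:2])OC` with a methoxy group, `[CH2:8]=[CH:1][C:5](=[CH2:2])C(C)=O` with an acetyl group and `[CH2:8]=[CH:1][C:5](=[CH2:2])C(F)(F)F` with a trifluoromethyl group. The four fall into two pairs by what touches C5. In the fluoro and methoxy members, C5 carries a fluorine or an oxygen atom directly. In the acetyl and trifluoromethyl members it carries a carbon, and that carbon bears a carbonyl oxygen in the one and three fluorines in the other.

From the structures alone, what should each group do to the barrier? The forecaster reasoned that the cyano group would pull density out of the carbonyl and that a diene with a higher-lying occupied orbital would then meet a lower barrier. It reasoned that the methoxy group would be a strong donor and would give the lowest barrier. The fluoro group was thought to withdraw by induction and give back a little, and it should come next. The forecaster judged that the acetyl group would pull the occupied orbital the wrong way and that its extended conjugation would spread out the transition state, which should put it third. The trifluoromethyl group was expected to withdraw strongly with nothing to offset it, which should give the highest barrier. The forecaster expected that the barriers would rise with falling donor strength from the methoxy group to the trifluoromethyl group.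

Now the calculation. The setting, unless another is named: electronic energy, ωB97M-V/def2-TZVP//B3LYP-D3(BJ)/def2-SVP, the gas phase, with a barrier measured from the separated molecules.

Turning to the height of the climb: the blind forecast that the barriers would rise in the order the methoxy member, the fluoro member, the acetyl member and the trifluoromethyl member does not hold: in rising order of the barrier in electronic energy above the separated molecules at ωB97M-V/def2-TZVP//B3LYP-D3(BJ)/def2-SVP in the gas phase: the acetyl member, 18.4 kcal/mol; the trifluoromethyl member, 22.3 kcal/mol; the fluoro member, 28.0 kcal/mol, and the methoxy member, 28.8 kcal/mol, about the same. For scale, the four barriers span a range of 10.4 kcal/mol between the lowest and the highest value of the barrier in electronic energy above the separated molecules at ωB97M-V/def2-TZVP//B3LYP-D3(BJ)/def2-SVP in the gas phase in the series.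

Now the whole reaction, from the separate starting molecules to the finished ring. In rising order of the reaction energy in electronic energy between the separate, relaxed molecules of the two sides at ωB97M-V/def2-TZVP//B3LYP-D3(BJ)/def2-SVP in the gas phase: the acetyl member, -30.6 kcal/mol; the trifluoromethyl member, -27.6 kcal/mol; the methoxy member, -25.3 kcal/mol; the fluoro member, -24.0 kcal/mol. Does the reaction energy go along with the barrier here? Among the four members, in every pair that differs in both, the lower barrier in electronic energy above the separated molecules at ωB97M-V/def2-TZVP//B3LYP-D3(BJ)/def2-SVP in the gas phase goes with the lower reaction energy between the separate, relaxed molecules of the two sides.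

Next come the two new bonds at the transition state. For the bond to the aldehyde carbon, in rising order of the length of C8-C6 at the transition state: the methoxy member, 2.03 Å; the fluoro member, 2.07 Å; the acetyl member, 2.12 Å, and the trifluoromethyl member, 2.13 Å, about the same. Does the C8-C6 distance go along with the barrier? Among the four members, in every pair that differs in both, the lower barrier in electronic energy above the separated molecules at ωB97M-V/def2-TZVP//B3LYP-D3(BJ)/def2-SVP in the gas phase goes with the longer C8-C6 distance at the transition state; in one further pair the barrier differs though that distance does not.

For the bond to oxygen, in rising order of the length of C2-O4 at the transition state: the acetyl member, 1.90 Å, and the trifluoromethyl member, 1.92 Å, about the same; the fluoro member, 1.96 Å, and the methoxy member, 1.98 Å, about the same.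

How evenly do the two new bonds come on? The charges are IAO charges and the bond orders are of Wiberg's kind, in the IAO basis, at B3LYP-D3(BJ)/def2-SVP. The transition state is central in all four members. Of the two groups bonded to C5 through carbon, the calculation has this for each: C2-O4 and C8-C6 are about equally far along at the transition state of the acetyl member, and at the transition state of the trifluoromethyl member, C2-O4 and C8-C6 are about equally far along.

The charge on C2, the atom next to the varied group, comes next. For the pair with oxygen or fluorine on C5, the calculation has C2 with a charge of -0.18 e at the transition state of the methoxy member and C2 with a charge of -0.16 e at the transition state of the fluoro member. The other pair shows C2 with a charge of -0.11 e at the transition state of the acetyl member and C2 with a charge of -0.11 e at the transition state of the trifluoromethyl member. Does the charge on C2 go along with the barrier? Among the four members, in every pair that differs in both, the lower barrier in electronic energy above the separated molecules at ωB97M-V/def2-TZVP//B3LYP-D3(BJ)/def2-SVP in the gas phase goes with the less negative charge on C2 at the transition state; in one further pair the barrier differs though that charge does not.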